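`FC(F)(F)[C:3]1=[C:1](Cl)[C:6](=[O:2])[C:5](=[O:4])[O:9]1>>[O+:4]#[C-:5].FC(F)(F)[C:3](=[O:9])[C:1](Cl)=[C:6]=[O:2]`

`CC[C:1]1=[C:3](C(F)(F)F)[O:9][C:5](=[O:4])[C:6]1=[O:2]>>CC[C:1]([C:3](C(F)(F)F)=[O:9])=[C:6]=[O:2].[C-:5]#[O+:4]`

The two reactions drawn here belong to one class: read from left to right, each is a loss of carbon monoxide from a furan-2,3-dione to an alpha-oxoketene.

The chloro member carries a chlorine atom on C1 where the ethyl member carries an ethyl group, and that is the single change between the two structures. Each reactant is a five-membered ring of four carbon atoms and one oxygen atom. In both members the ring runs from O9 through C3, C1, C6 and C5 back to O9; C3 bears the trifluoromethyl group and is double-bonded to C1, C6 bears the carbonyl oxygen O2, and C5 bears the carbonyl oxygen O4. The reaction is the same in both members: O9-C5 breaks, C5-C6 breaks, and no new bond forms between atoms that were apart. O9-C3 rises to a double bond, C6-C1 rises to a double bond, C5-O4 rises to a triple bond, and C1-C3 drops to a single bond. The changed group sits on C1, which is an end of neither breaking bond; C1 is bonded to C6, an end of C5-C6. C5 leaves with O4 as carbon monoxide. The other product is an open chain in which C1 joins the ketone carbon C3 to the ketene carbon C6 and keeps its chlorine atom or ethyl group.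

Both media use one set of geometries, optimised in the gas phase; electronic energy and the level B3LYP-D3(BJ)/def2-SVP apply to every barrier here; for either member a barrier is the height above the reactant at its lowest located minimum; which barrier is the lower is said only for gaps over 1.0 kcal/mol.

The barriers in the gas phase are 27.7 kcal/mol for the chloro member and 28.4 kcal/mol for the ethyl member: the two lie 0.7 kcal/mol apart, too close to call.

For the chloro member the barrier in a conductor-like polarizable continuum model of toluene is 28.6 kcal/mol, for the ethyl member it is 29.7 kcal/mol, a gap of 1.1 kcal/mol with the chloro member as the lower.

The chloro member's barrier moves by +0.9 kcal/mol from the gas phase to the conductor-like model of toluene, the ethyl member's by +1.3 kcal/mol; the gap, the ethyl member's barrier less the chloro member's, goes from +0.7 kcal/mol to +1.1 kcal/mol: a move of 0.4 kcal/mol.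

Over 391 counted pairs, made of 284 reactions of this class, the sizes of the moves have these medians: 1.7 kcal/mol for a barrier, 0.2 kcal/mol for a gap; for eight of ten gaps the move is 0.5 kcal/mol or less; taken over the 226 pairs whose gap is called in the gas phase: the same order in the conductor-like model of toluene in 215, the other order in none, too close to call in 11; the class's count takes in this pair too.

Where a further pair of the class comes in, carry the gap over from the gas phase to the conductor-like model of toluene unchanged and allow 0.5 kcal/mol, which covers eight cases of ten; against a gap's 0.2 kcal/mol, a barrier's own median move is 1.7 kcal/mol: twice as much or more; these numbers leave aside how near the continuum model comes to the truth.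

With 0.4 kcal/mol, the move of this pair's gap lies within the allowance of 0.5 kcal/mol; in the gas phase the two are too close to call; in the conductor-like model of toluene the chloro member has the lower barrier.

How often such an estimate holds was counted on some computed cases of the class; for further cases it may hold less often.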